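`Cl[C:1]#[N+:6][O-:2].CS(=O)(=O)[C:7]#[N:4]`

Begin with the two molecules as drawn. Take the one with the chlorine atom: C1 carries that chlorine and is triple-bonded to N6, and N6 carries O2. N6 has a formal positive charge, O2 a formal negative one. The other molecule has C7 carrying the methylsulfonyl group and triple-bonded to N4. Here is the step: `Cl[C:1]#[N+:6][O-:2].CS(=O)(=O)[C:7]#[N:4]>>CS(=O)(=O)[c:7]1[o:2][n:6][c:1](Cl)[n:4]1`. The step drawn here, read from left to right, is a 1,3-dipolar cycloaddition of a nitrile oxide to a nitrile. Which bonds must form? The new bonds are C1-N4 and O2-C7, so a ring of five atoms closes in the product, with O2, N6, C1, N4 and C7 as its members.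

Where were the structures found? The calculation located the saddle point, where the reacting atoms form a ring of five atoms, and the minima on both sides at B3LYP-D3(BJ)/def2-SVP. Every other level you meet below is a single point on those geometries. What does a change of level do to the barrier? And how high is the barrier at each level?

Unless something else is named, an energy here is an electronic energy at B3LYP-D3(BJ)/def2-SVP in the gas phase, and a barrier is counted from the separated molecules. Begin with a change of basis set alone: going from B3LYP-D3(BJ)/def2-SVP to B3LYP-D3(BJ)/6-31G(d)//B3LYP-D3(BJ)/def2-SVP, in electronic energy in the gas phase, lowers the barrier, counted from the separated molecules, by 1.4 kcal/mol. Here is another change of basis set alone: going from B3LYP-D3(BJ)/def2-SVP to B3LYP-D3(BJ)/def2-TZVP//B3LYP-D3(BJ)/def2-SVP, in electronic energy in the gas phase, raises the barrier, counted from the separated molecules, by 2.8 kcal/mol. Now functional and basis set both change: going from B3LYP-D3(BJ)/def2-SVP to ωB97M-V/def2-TZVP//B3LYP-D3(BJ)/def2-SVP, in electronic energy in the gas phase, raises the barrier, counted from the separated molecules, by 4.3 kcal/mol.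

Now for the barriers themselves, in the same order. You start with a barrier of 2.7 kcal/mol in electronic energy above the separated molecules at B3LYP-D3(BJ)/def2-SVP in the gas phase. The saddle point then carries a barrier of 1.3 kcal/mol in electronic energy above the separated molecules at B3LYP-D3(BJ)/6-31G(d)//B3LYP-D3(BJ)/def2-SVP in the gas phase and a barrier of 9.0 kcal/mol in electronic energy above the complex of the two partners at B3LYP-D3(BJ)/6-31G(d)//B3LYP-D3(BJ)/def2-SVP in the gas phase. One caution: in a basis of this size each partner borrows the other's basis functions once the two are close, which lowers the complex and the transition state by a few kcal/mol against the separated molecules (basis-set superposition). Two levels remain, so keep your eye on the basis set and the functional in each name. The next entry is a barrier of 5.5 kcal/mol in electronic energy above the separated molecules at B3LYP-D3(BJ)/def2-TZVP//B3LYP-D3(BJ)/def2-SVP in the gas phase. The last entry is a barrier of 7.0 kcal/mol in electronic energy above the separated molecules at ωB97M-V/def2-TZVP//B3LYP-D3(BJ)/def2-SVP in the gas phase.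

And what about the two ends of the path, the separate molecules on the left and the ring on the right? Take the levels in the same order again. You start with a reaction energy in electronic energy between the separate, relaxed molecules of the two sides at B3LYP-D3(BJ)/def2-SVP in the gas phase that comes to -65.8 kcal/mol. Next comes a reaction energy in electronic energy between the separate, relaxed molecules of the two sides at B3LYP-D3(BJ)/6-31G(d)//B3LYP-D3(BJ)/def2-SVP in the gas phase that comes to -70.0 kcal/mol. Then comes a reaction energy in electronic energy between the separate, relaxed molecules of the two sides at B3LYP-D3(BJ)/def2-TZVP//B3LYP-D3(BJ)/def2-SVP in the gas phase that comes to -60.8 kcal/mol. The last entry is a reaction energy in electronic energy between the separate, relaxed molecules of the two sides at ωB97M-V/def2-TZVP//B3LYP-D3(BJ)/def2-SVP in the gas phase that comes to -70.6 kcal/mol.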